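`C1CC1[NH2+:4][BH3-:9].Fc1ccccc1[N:7]=[CH2:8]`

On the amine borane, a cyclopropyl ring sits on N4, which also carries H4 and a formal positive charge, and N4 is bonded to B9, which carries H9 and a formal negative charge. On the imine, an aryl ring with fluorine ortho to the point of attachment sits on N7, and the other end of the double bond, C8, is a methylene end. The step as drawn is `C1CC1[NH2+:4][BH3-:9].Fc1ccccc1[N:7]=[CH2:8]>>C1CC1[NH:4][BH2:9].Fc1ccccc1[NH:7][CH3:8]`. The step drawn here, read from left to right, is a transfer of two hydrogens from an amine borane to an imine. The H4-N4 and B9-H9 bonds break, and the H4-N7 and H9-C8 bonds form; C8-N7 drops to a single bond.

The forecaster reasoned that hydride from boron and proton from nitrogen would move in one concerted event. The forecaster argued that no charge separation should arise along this path. The forecaster thought that the fluorinated aryl group should weaken the basicity of N7 slightly, and that the open methylene carbon should favour hydride delivery. The forecaster expected the loss of the opposed charges and a boron-nitrogen pi interaction to release energy.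

How high is the climb? In what follows, unless something else is named, barriers are counted from the separated molecules and given in electronic energy, in the gas phase, at ωB97M-V/def2-TZVP//B3LYP-D3(BJ)/def2-SVP. For this saddle point the calculation gives a barrier that comes to 5.9 kcal/mol in electronic energy above the separated molecules at ωB97M-V/def2-TZVP//B3LYP-D3(BJ)/def2-SVP in the gas phase. The blind forecast of 17.0 kcal/mol for the barrier in electronic energy above the separated molecules at ωB97M-V/def2-TZVP//B3LYP-D3(BJ)/def2-SVP in the gas phase turned out 11.1 kcal/mol too high.

Next comes the kind of energy. With zero-point energy, the step has a barrier that comes to 5.1 kcal/mol in electronic energy with zero-point energy above the separated molecules at ωB97M-V/def2-TZVP//B3LYP-D3(BJ)/def2-SVP in the gas phase. The enthalpy of activation is the enthalpy difference between the saddle point and the starting molecules, with vibrational and other thermal energy and the pressure-volume term counted in. This step has a barrier that comes to 4.4 kcal/mol in enthalpy above the separated molecules at ωB97M-V/def2-TZVP//B3LYP-D3(BJ)/def2-SVP in the gas phase. At B3LYP-D3(BJ)/def2-SVP in the gas phase, enthalpy in place of electronic energy lowers the barrier, counted from the separated molecules, by 1.5 kcal/mol. Free energy brings another picture, with a barrier that comes to 18.1 kcal/mol in free energy (harmonic, 1 atm) above the separated molecules at ωB97M-V/def2-TZVP//B3LYP-D3(BJ)/def2-SVP in the gas phase. At B3LYP-D3(BJ)/def2-SVP in the gas phase, free energy (harmonic, 1 atm) in place of electronic energy raises the barrier, counted from the separated molecules, by 12.2 kcal/mol. The treatment of low modes yields a barrier that comes to 18.8 kcal/mol in free energy (low modes after Grimme, 1 atm) above the separated molecules at ωB97M-V/def2-TZVP//B3LYP-D3(BJ)/def2-SVP in the gas phase. A change of standard state yields a barrier that comes to 16.2 kcal/mol in free energy (harmonic, 1 M) above the separated molecules at ωB97M-V/def2-TZVP//B3LYP-D3(BJ)/def2-SVP in the gas phase. With both changes, the step has a barrier that comes to 16.9 kcal/mol in free energy (low modes after Grimme, 1 M) above the separated molecules at ωB97M-V/def2-TZVP//B3LYP-D3(BJ)/def2-SVP in the gas phase.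

The count can also start from the complex of the two partners, the minimum at the reactant end of the path. Counted from the complex of the two partners the barrier in electronic energy at B3LYP-D3(BJ)/def2-SVP in the gas phase is 15.8 kcal/mol higher than counted from the separated molecules. The depth of the complex is no sharp number here: in a double-zeta basis close partners borrow each other's basis functions, and that lowers both the complex and the transition state by a few kcal/mol against the separated molecules. Counted this way, the step has a barrier that comes to 18.0 kcal/mol in electronic energy above the complex of the two partners at ωB97M-V/def2-TZVP//B3LYP-D3(BJ)/def2-SVP in the gas phase. The same zero yields a barrier that comes to 17.6 kcal/mol in free energy (low modes after Grimme, 1 atm) above the complex of the two partners at ωB97M-V/def2-TZVP//B3LYP-D3(BJ)/def2-SVP in the gas phase.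

The path closes with a reaction energy that comes to -29.3 kcal/mol in electronic energy between the minima at the two ends of the path at ωB97M-V/def2-TZVP//B3LYP-D3(BJ)/def2-SVP in the gas phase. The same two minima show a reaction energy that comes to -29.8 kcal/mol in electronic energy between the minima at the two ends of the path at B3LYP-D3(BJ)/def2-SVP in the gas phase. The two sides as separate molecules show a reaction energy that comes to -35.9 kcal/mol in electronic energy between the separate, relaxed molecules of the two sides at ωB97M-V/def2-TZVP//B3LYP-D3(BJ)/def2-SVP in the gas phase. The blind forecast of -22.0 kcal/mol for the reaction energy in electronic energy between the separate, relaxed molecules of the two sides at ωB97M-V/def2-TZVP//B3LYP-D3(BJ)/def2-SVP in the gas phase turned out 13.9 kcal/mol too high.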